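`N#CC[N:8]=[N+:1]=[N-:2].C/[CH:3]=[CH:9]/C>>C[C@H:3]1[N:8](CC#N)[N:1]=[N:2][C@@H:9]1C`

`N#CC[N:8]=[N+:1]=[N-:2].C/[CH:9]=[CH:3]/C#N>>C[C@H:9]1[N:2]=[N:1][N:8](CC#N)[C@@H:3]1C#N`

One class holds both reactions shown: taken from left to right as drawn, either one is a 1,3-dipolar cycloaddition of an azide to an alkene.

The single change between the two structures stands on C3 of the alkene: the methyl member carries a methyl group there, the cyano member a cyano group. On the left-hand side of each reaction stand two molecules. One is the azide, a chain of N8, N1 and N2 joined by double bonds, with a formal positive charge on N1, a formal negative charge on N2 and a cyanomethyl group on N8. The other is the alkene, with its double bond C3-C9 and a methyl group on C9. On the right-hand side stands one molecule, built on a ring of five atoms: C3, N8, N1, N2 and C9. Two bonds are new on that side, N8-C3 and N2-C9. C3-C9 drops to a single bond, and N8-N1 drops to a single bond. The formal charges on N1 and N2 are gone. The changed group sits on C3 on both sides, directly on an atom whose bonds change: on the left-hand side C3 is an alkene carbon, and on the right-hand side it is the ring carbon bonded to N8 and C9.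

The structures of reactants and products were optimised once, at B3LYP-D3(BJ)/def2-SVP, and both levels use them; lower means further towards the negative; at 1.0 kcal/mol or less apart, two reaction energies are too close to call; for both members the reaction energy is taken between the separate, relaxed molecules of the two sides, right-hand side less left-hand side; gas phase and electronic energy are common to the four reaction energies. The methyl member has a reaction energy of -32.5 kcal/mol at B3LYP-D3(BJ)/def2-SVP, the cyano member one of -24.6 kcal/mol; the difference comes to 7.9 kcal/mol, and the lower value belongs to the methyl member. At B3LYP-D3(BJ)/def2-TZVP the methyl member shows a reaction energy of -26.3 kcal/mol, the cyano member one of -18.4 kcal/mol: a difference of 7.9 kcal/mol, and the methyl member lies lower. The difference, the cyano member's reaction energy less the methyl member's, is what a formal exchange would cost or give: the cyano member's reaction forwards together with the methyl member's backwards. Putting B3LYP-D3(BJ)/def2-TZVP in place of B3LYP-D3(BJ)/def2-SVP shifts the methyl member's reaction energy by +6.2 kcal/mol and the cyano member's by +6.2 kcal/mol: the difference stays at +7.9 kcal/mol, the same to the tenth. For this class the count runs over 490 pairs, which draw on 505 reactions: this change of level shifts a reaction energy by 6.8 kcal/mol and the difference within a pair by 0.4 kcal/mol, median sizes; in eight pairs out of ten the difference changes by at most 0.9 kcal/mol; a lower member is named at B3LYP-D3(BJ)/def2-SVP in 350 pairs; at B3LYP-D3(BJ)/def2-TZVP that member stays lower in 299, gives way in 1, and the call is too close in 50; this pair is part of that count. Looking ahead to the next pair of this class, the difference at B3LYP-D3(BJ)/def2-TZVP can be put equal to the one at B3LYP-D3(BJ)/def2-SVP, a rule that is off by 0.9 kcal/mol or less eight times out of ten; of the 350 ranked pairs the ranking survives in 299; the 0.4 kcal/mol of a difference compares with 6.8 kcal/mol for a reaction energy on its own: at least double; the counts compare one setting with the other and give no verdict on either level. In this pair the difference is the same to the tenth at both settings, within the rule's 0.9 kcal/mol; and the methyl member keeps the lower reaction energy from B3LYP-D3(BJ)/def2-SVP to B3LYP-D3(BJ)/def2-TZVP.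

How often such an estimate holds was counted on some computed cases of the class; for further cases it may hold less often.

B3LYP-D3(BJ)/def2-TZVP puts the reaction energies too high: on the same geometries ωB97M-V/def2-TZVP gives -35.9 kcal/mol for the methyl member and -28.5 kcal/mol for the cyano member.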